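Let us begin with the bonds you have to make and break, and you can read them straight off the drawing: `C[S:1]C(F)(F)F.N#Cc1ccc([C:4](=[O:9])[O:2][OH:6])cc1>>C[S@:1](C(F)(F)F)=[O:6].N#Cc1ccc([C:4]([OH:9])=[O:2])cc1`. Two bonds form, S1-O6 and H6-O9, and two break, O6-H6 and O6-O2. What happens at the carbon C4? O2-C4 rises to a double bond and C4-O9 drops to a single bond. Where does O6 end up? It leaves O2 and ends on S1, the sulfur that carries a methyl group and a trifluoromethyl group. And H6? It leaves O6 and ends on O9.

The step drawn here, read from left to right, is an oxidation of a sulfide or thiophene at sulfur by a peracid.

The saddle point and the minima on both sides were optimised at B3LYP-D3(BJ)/def2-SVP, and each other level in this case is a single-point energy on those geometries. How high is the barrier at each level? And by how much does that number differ from one level to the next? You need the convention now. What follows is electronic energy at B3LYP-D3(BJ)/def2-SVP in the gas phase wherever nothing else is named, with each barrier counted from the separated molecules.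

Let us take the shifts in order, and what do you try to begin with? Keep the functional and change the basis set: going from B3LYP-D3(BJ)/def2-SVP to B3LYP-D3(BJ)/def2-TZVP//B3LYP-D3(BJ)/def2-SVP, in electronic energy in the gas phase, moves the barrier, counted from the separated molecules, by 0.2 kcal/mol, which counts as about the same. Now change the functional as well. Going from B3LYP-D3(BJ)/def2-SVP to M06-2X/6-311+G(d,p)//B3LYP-D3(BJ)/def2-SVP, in electronic energy in the gas phase, raises the barrier, counted from the separated molecules, by 12.1 kcal/mol. What about that functional on the other basis set? Going from B3LYP-D3(BJ)/def2-SVP to M06-2X/def2-TZVP//B3LYP-D3(BJ)/def2-SVP, in electronic energy in the gas phase, raises the barrier, counted from the separated molecules, by 13.1 kcal/mol. Two levels remain, each with a functional of its own. Going from B3LYP-D3(BJ)/def2-SVP to ωB97M-V/def2-TZVP//B3LYP-D3(BJ)/def2-SVP, in electronic energy in the gas phase, raises the barrier, counted from the separated molecules, by 9.9 kcal/mol. And the remaining one? Going from B3LYP-D3(BJ)/def2-SVP to ωB97X-D/6-311+G(d,p)//B3LYP-D3(BJ)/def2-SVP, in electronic energy in the gas phase, raises the barrier, counted from the separated molecules, by 8.7 kcal/mol.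

Now you can have the barriers themselves, in the order you have just walked through. With the saddle point and the minima on both sides kept as optimised at B3LYP-D3(BJ)/def2-SVP, the barrier in electronic energy above the separated molecules in the gas phase comes to 10.2 kcal/mol at B3LYP-D3(BJ)/def2-SVP, 10.0 kcal/mol at B3LYP-D3(BJ)/def2-TZVP, 22.3 kcal/mol at M06-2X/6-311+G(d,p), 23.3 kcal/mol at M06-2X/def2-TZVP, 20.1 kcal/mol at ωB97M-V/def2-TZVP and 18.9 kcal/mol at ωB97X-D/6-311+G(d,p).

And the energy between the two sides of the reaction? Read it in the same order of levels. The level of the geometry gives the step a reaction energy in electronic energy between the separate, relaxed molecules of the two sides at B3LYP-D3(BJ)/def2-SVP in the gas phase that comes to -24.9 kcal/mol. Its companion on the other basis set gives a reaction energy in electronic energy between the separate, relaxed molecules of the two sides at B3LYP-D3(BJ)/def2-TZVP//B3LYP-D3(BJ)/def2-SVP in the gas phase that comes to -39.9 kcal/mol. Turn to the next pair of levels, and you find a reaction energy in electronic energy between the separate, relaxed molecules of the two sides at M06-2X/6-311+G(d,p)//B3LYP-D3(BJ)/def2-SVP in the gas phase that comes to -27.6 kcal/mol. Its partner has a reaction energy in electronic energy between the separate, relaxed molecules of the two sides at M06-2X/def2-TZVP//B3LYP-D3(BJ)/def2-SVP in the gas phase that comes to -38.5 kcal/mol. For the two remaining levels, the calculation finds a reaction energy in electronic energy between the separate, relaxed molecules of the two sides at ωB97M-V/def2-TZVP//B3LYP-D3(BJ)/def2-SVP in the gas phase that comes to -38.9 kcal/mol. The last one has a reaction energy in electronic energy between the separate, relaxed molecules of the two sides at ωB97X-D/6-311+G(d,p)//B3LYP-D3(BJ)/def2-SVP in the gas phase that comes to -28.7 kcal/mol.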